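`FC(F)(F)c1cccc([C@H:9]2[CH:4]=[CH:3][CH:6]=[CH:1]2)c1`

Question: which bonds change in this step, and what barrier does it carry?

C9 is the one saturated carbon of a five-membered carbon ring: it bears the hydrogen H9 and a phenyl ring, and that phenyl ring carries a trifluoromethyl group in the meta position. The ring neighbours of C9 are C4 and C1, and each of them bears one hydrogen. C4 is double-bonded to C3 and C1 to C6, while C3 and C6 are joined by a single bond.

The reaction as drawn is `FC(F)(F)c1cccc([C@H:9]2[CH:4]=[CH:3][CH:6]=[CH:1]2)c1>>FC(F)(F)c1cccc([C:9]2=[CH:4][CH:3]=[CH:6][CH2:1]2)c1`.

Now compare the two sides atom by atom. The phenyl ring stands on C9 on both sides, and no bond of the phenyl ring or of the trifluoromethyl group changes. The five-membered ring stays closed as well. What differs is the place of H9: on the left it stands on C9, on the right on C1, which then bears two hydrogens. C9 and C1 are directly bonded, so the hydrogen passes between adjacent ring atoms. Thus H9-C9 breaks and H9-C1 forms in the same step.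

The double bonds change places too. C9-C4 rises to a double bond, and C3-C6 rises to a double bond. C4-C3 drops to a single bond, and C6-C1 drops to a single bond. The product again has two double bonds in the ring, now separated by the single bond C4-C3, and its saturated carbon is C1. C9 has become a doubly bonded ring carbon that bears the phenyl ring directly. Reactant and product are isomers, with one bond to hydrogen exchanged for another.

How high is the barrier to this hydrogen transfer?

Energies are electronic, at B3LYP-D3(BJ)/def2-SVP; the barrier is counted from the minimum at the reactant end of the path; each number in a solvent rests on single points at the gas-phase geometries and is set against the gas phase; 0.5 kcal/mol or less counts as about the same.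

The calculation gives this step a barrier of 23.3 kcal/mol in the gas phase.

With the conductor-like model, acetonitrile lowers the barrier by 1.1 kcal/mol; toluene lowers it by 0.6 kcal/mol.

With SMD, acetonitrile lowers the barrier by 1.8 kcal/mol; toluene lowers it by 0.9 kcal/mol.

Between the conductor-like model and SMD the barrier differs most for acetonitrile: by 0.7 kcal/mol, SMD's being the lower.

The charges are IAO charges.

The named atoms are, as drawn, the five ring carbons C9, C4, C3, C6 and C1 and the hydrogen H9; at them H9-C9 breaks, H9-C1 forms, C9-C4 and C3-C6 rise to double bonds, and C4-C3 and C6-C1 drop to single bonds.

The named atoms bear 0.19 e more charge, whatever its sign, at the transition state than at the reactant end of the path.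

Take 100 steps computed alike whose named atoms bear over 0.10 e more charge, signs aside, at the transition state: acetonitrile in the conductor-like model lowers the barrier in 73 of them, leaves it about the same in 20 and raises it in 7; this step is among the 73 with the lower barrier; in SMD acetonitrile lowers this step's barrier.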